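`CC(=O)/[CH:8]=[CH:4]/[CH:3]=[CH2:5].CC(=O)OC[CH:9]=[O:2]`

What does exchanging the acetoxymethyl group on C9 for a 2-chlorophenyl group do to the barrier and to the transition state of this ring closure?

Both reactions start from the same diene, `[CH2:5]=[CH:3]/[CH:4]=[CH:8]/C(C)=O`, whose two ends are the methylene carbon C5 and C8, the carbon that carries the acetyl group. Both give it an aldehyde as partner, and only the group on the aldehyde carbon C9 differs. With acetoxymethyl the reaction is `CC(=O)/[CH:8]=[CH:4]/[CH:3]=[CH2:5].CC(=O)OC[CH:9]=[O:2]>>CC(=O)OC[C@@H:9]1[CH2:5][CH:3]=[CH:4][C@H:8](C(C)=O)[O:2]1`, and with 2-chlorophenyl it is `CC(=O)/[CH:8]=[CH:4]/[CH:3]=[CH2:5].Clc1ccccc1[CH:9]=[O:2]>>CC(=O)[C@@H:8]1[CH:4]=[CH:3][CH2:5][C@H:9](c2ccccc2Cl)[O:2]1`.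

In each, C5-C9 and C8-O2 form, C9-O2 drops to a single bond, C3-C4 rises to a double bond, and C5-C3 and C4-C8 drop to single bonds. Each product has a six-membered ring made of O2, C9, C5, C3, C4 and C8. The varied group therefore sits directly on an atom that gains a bond, and O2 stands next to that atom.

Two questions are open. How high is the barrier in each member, and what do the two new bonds look like at each transition state?

Energies come in here. Here the level is ωB97M-V/def2-TZVP//B3LYP-D3(BJ)/def2-SVP in the gas phase, energies are told in electronic energy and a barrier is measured from the separated molecules, save where something else is named. The acetoxymethyl member has a 23.6 kcal/mol barrier in electronic energy above the separated molecules at ωB97M-V/def2-TZVP//B3LYP-D3(BJ)/def2-SVP in the gas phase for the acetoxymethyl member. The 2-chlorophenyl member has a 22.6 kcal/mol barrier in electronic energy above the separated molecules at ωB97M-V/def2-TZVP//B3LYP-D3(BJ)/def2-SVP in the gas phase for the 2-chlorophenyl member. Set side by side in the calculation, the barrier in electronic energy above the separated molecules at ωB97M-V/def2-TZVP//B3LYP-D3(BJ)/def2-SVP in the gas phase of the acetoxymethyl member lies 1.1 kcal/mol above that of the 2-chlorophenyl member.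

Now the transition states. In each member the reacting atoms form a ring of six atoms, endo, and s-cis at the carbonyl group on C8. The bond to ask about at the outset is the one made by the atom carrying the change, C5-C9. In the optimised structures, C5-C9 at the transition state of the acetoxymethyl member, 1.94 Å, is shorter than that bond at the transition state of the 2-chlorophenyl member, 1.99 Å. By bond order is meant the Wiberg bond order in the IAO basis, at B3LYP-D3(BJ)/def2-SVP. For the progress of this bond, the share of its change in bond order that C5-C9 has made at the transition state of the 2-chlorophenyl member, 52%, and that at the transition state of the acetoxymethyl member, 53%, are about the same.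

The other new bond starts from O2, the neighbour of C9. Its computed length behaves like this: C8-O2 at the transition state of the acetoxymethyl member, 2.13 Å, is longer than that bond at the transition state of the 2-chlorophenyl member, 2.01 Å. As for its progress, the share of its change in bond order that C8-O2 has made at the transition state of the 2-chlorophenyl member, 40%, is larger than that at the transition state of the acetoxymethyl member, 31%. Setting the two new bonds against each other within one structure, C5-C9 is further along than C8-O2 at the transition state of the acetoxymethyl member.

Where do these saddle points stand on the path? The transition state is central in both members.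

Where does the step end? The reaction energy in electronic energy between the separate, relaxed molecules of the two sides at ωB97M-V/def2-TZVP//B3LYP-D3(BJ)/def2-SVP in the gas phase for the acetoxymethyl member, -25.1 kcal/mol, is lower than that for the 2-chlorophenyl member, -22.9 kcal/mol.

The barrier comparison also has a counterpart from the calculation of the geometries themselves: the barrier in electronic energy above the separated molecules at B3LYP-D3(BJ)/def2-SVP in the gas phase for the 2-chlorophenyl member, 17.8 kcal/mol, is higher than that for the acetoxymethyl member, 16.2 kcal/mol.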